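What the forecaster could see was the drawn structures, the bonds that change, the level, the medium and the question asked; what it could not see was any number of the calculation. The reaction as drawn is `[CH3:3][OH:5].C/[N:9]=[CH:1]/c1ccc(F)cc1>>[CH2:3]=[O:5].C[NH:9][CH2:1]c1ccc(F)cc1`. As drawn, from left to right, this step is an uncatalysed transfer of two hydrogens from an alcohol to an imine. Partner A is `[CH3:3][OH:5]`, which bears C3, H3, O5 and H5, and partner B is `C/[N:9]=[CH:1]/c1ccc(F)cc1`, which bears C1 and N9.

Reading the drawing, C3 of partner A carries H3, and O5 carries H5. In partner B, C1 is double-bonded to N9. N9 carries a methyl group, and C1 carries a benzene ring with fluorine at the para position. H3-C3 and O5-H5 break, H3-C1 and H5-N9 form, C3-O5 rises to a double bond and C1-N9 drops to a single bond.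

The forecaster expected H3 to travel with its electron pair, in the manner of a hydride shift. H5 should go to N9 as a proton. The forecaster judged the strong carbon-hydrogen bond at C3 to be the main cost of the step. The forecaster thought that breaking two bonds almost at once would add to that cost. It reasoned that no catalyst, metal or solvent would be there to ease the step. It expected the barrier above the complex of the two partners to be fixed by these costs. For the geometry, H3 was expected to stand roughly midway between C3 and C1. The forecaster argued that the methyl group on N9 should make that nitrogen a willing proton acceptor. It expected H5 to be closer to N9 at the transition state. The forecaster concluded that the two transfers should place the transition state in a central position on the path.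

Now the energy. What follows is electronic energy at ωB97M-V/def2-TZVP on geometries from B3LYP-D3(BJ)/def2-SVP in the gas phase wherever nothing else is named, with each barrier counted from the complex of the two partners. The calculation gives a 40.1 kcal/mol barrier in electronic energy above the complex of the two partners at ωB97M-V/def2-TZVP//B3LYP-D3(BJ)/def2-SVP in the gas phase. The blind forecast of 42.0 kcal/mol for the barrier in electronic energy above the complex of the two partners at ωB97M-V/def2-TZVP//B3LYP-D3(BJ)/def2-SVP in the gas phase was 1.9 kcal/mol too high, which counts as a hit. Next comes a reaction energy of 6.1 kcal/mol in electronic energy between the minima at the two ends of the path at ωB97M-V/def2-TZVP//B3LYP-D3(BJ)/def2-SVP in the gas phase. On the frontier orbitals, the gap from the HOMO of partner A to the LUMO of partner B at B3LYP-D3(BJ)/def2-SVP, 5.9 eV, is smaller than the gap from the HOMO of partner B to the LUMO of partner A at B3LYP-D3(BJ)/def2-SVP, 8.0 eV.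

Now the saddle point itself. For the bond forming at C1, compare H3-C1 at 1.11 Å at the product end of the path with H3-C1 at 1.52 Å at the transition state. The forecast of 1.40 Å for H3-C1 was 0.12 Å too short. On the nitrogen, set H5-N9 at 1.02 Å at the product end of the path beside H5-N9 at 1.09 Å at the transition state. The forecast of 1.20 Å for H5-N9 was 0.11 Å too long. In partner A, compare H3-C3 at 1.11 Å at the reactant end of the path with H3-C3 at 1.30 Å at the transition state. The oxygen of that partner gives O5-H5 at 0.98 Å at the reactant end of the path beside O5-H5 at 1.48 Å at the transition state.

How far has each bond come? By bond order is meant the Wiberg bond order in the IAO basis, by charge the IAO charge, at B3LYP-D3(BJ)/def2-SVP. From carbon to carbon, H3-C3 has covered 40% of the way to its product bond order at the transition state, and H3-C1 has covered 37% of the way to its product bond order. From oxygen to nitrogen, O5-H5 has covered 75% of the way to its product bond order, and H5-N9 has covered 74% of the way to its product bond order. On average the four forming and breaking bonds stand at 56% of their change in bond order. Along the path the bonds change in one stage, with a synchronicity of 0.79 at the transition state. The blind forecast that the transition state would be central holds: the transition state is central.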